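What bonds change in the step `N#CC[C:7](CC#N)=[N+:6]([O-])[O-].CC(C)[CH:5]=[O:3]>>CC(C)[C@@H:5]([C:7](CC#N)(CC#N)[N+:6](=O)[O-])[O-:3]`, where partner A is `N#CC[C:7](CC#N)=[N+:6]([O-])[O-]`, which bears N6 and C7, and partner B is `CC(C)[CH:5]=[O:3]`, which bears O3 and C5, and how high is its barrier?

The frontier orbitals come first. Partner A has the HOMO of partner A at -5.7 eV at B3LYP-D3(BJ)/ma-def2-SVP (with p functions on hydrogen) and the LUMO of partner A at -0.5 eV at B3LYP-D3(BJ)/ma-def2-SVP (with p functions on hydrogen). Partner B has the HOMO of partner B at -7.3 eV at B3LYP-D3(BJ)/ma-def2-SVP (with p functions on hydrogen) and the LUMO of partner B at -1.1 eV at B3LYP-D3(BJ)/ma-def2-SVP (with p functions on hydrogen). Which filled orbital lies closer to which empty one? The gap from the HOMO of partner A to the LUMO of partner B at B3LYP-D3(BJ)/ma-def2-SVP (with p functions on hydrogen), 4.6 eV, is smaller than the gap from the HOMO of partner B to the LUMO of partner A at B3LYP-D3(BJ)/ma-def2-SVP (with p functions on hydrogen), 6.8 eV.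

As drawn, from left to right, this step is an addition of a nitronate to an aldehyde, the carbon-carbon step of the Henry reaction.

Now the structures. C7 bears N6 and two arms that each end in a cyano group; C5 bears O3, a hydrogen and an isopropyl group. C7 and C5 are the two carbons that meet. C7-C5 forms, C7-N6 drops to a single bond, C5-O3 drops to a single bond and one of the bonds from N6 to oxygen rises to a double bond. Bond orders are Wiberg bond orders in the IAO basis and charges are IAO charges, at B3LYP-D3(BJ)/ma-def2-SVP (with p functions on hydrogen). How far have C7-C5, C7-N6 and C5-O3 come at the transition state, and which way has charge moved between the two carbons?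

The saddle point has a single imaginary frequency of 238i cm-1, and the optimised structure shows C7-C5 measuring 1.87 Å at the transition state. There the structure carries a bond order of 0.58 for C7-C5, a bond order of 1.03 for C7-N6 and a bond order of 1.37 for C5-O3. C7-C5 stands at 78% of its change in bond order, and the transition state is late. Charge next: the calculation places -0.05 e on C7 at the reactant end of the path and 0.01 e on C7 at the transition state. For the other carbon it places 0.28 e on C5 at the reactant end of the path and 0.20 e on C5 at the transition state.

How high is the climb? The level is ωB97M-V/def2-TZVP//B3LYP-D3(BJ)/ma-def2-SVP (with p functions on hydrogen) in a conductor-like polarizable continuum model of dimethyl sulfoxide, the energies are given in electronic energy and a barrier is counted from the complex of the two partners, unless something else is named; the geometries were optimised in that medium too. The calculation arrives at a barrier that comes to 11.0 kcal/mol above the complex of the two partners, in electronic energy at ωB97M-V/def2-TZVP//B3LYP-D3(BJ)/ma-def2-SVP (with p functions on hydrogen) in a conductor-like polarizable continuum model of dimethyl sulfoxide.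

What does it cost to bend each partner into shape? The electronic distortion energy of partner A at B3LYP-D3(BJ)/ma-def2-SVP (with p functions on hydrogen) in a conductor-like polarizable continuum model of dimethyl sulfoxide, 9.8 kcal/mol, is smaller than that of partner B, 20.7 kcal/mol. The two distorted partners then meet with an electronic interaction energy of -24.9 kcal/mol between the two distorted partners at the transition state at B3LYP-D3(BJ)/ma-def2-SVP (with p functions on hydrogen) in a conductor-like polarizable continuum model of dimethyl sulfoxide.

Where does the step end? It ends with a 9.2 kcal/mol reaction energy between the minima at the two ends of the path, in electronic energy at ωB97M-V/def2-TZVP//B3LYP-D3(BJ)/ma-def2-SVP (with p functions on hydrogen) in a conductor-like polarizable continuum model of dimethyl sulfoxide.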